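`C=C[N:4]=[N+:7]=[N-:9].CC(C)OC[C:1]#[CH:6]>>C=C[n:4]1[n:7][n:9][c:1](COC(C)C)[cH:6]1`

`C=C[N:4]=[N+:7]=[N-:9].CC(=O)OCC[C:1]#[CH:6]>>C=C[n:4]1[n:7][n:9][c:1](CCOC(C)=O)[cH:6]1`

One class holds both reactions shown: taken from left to right as drawn, either one is a 1,3-dipolar cycloaddition of an azide to an alkyne.

The isopropoxy member and the acetoxymethyl member use the same azide, a vinyl group on the nitrogen chain N4, N7, N9, and each uses a terminal alkyne, with C6 as the end carbon carrying its hydrogen and C1 as the inner one. The left-hand side of each reaction is two molecules: that azide and an alkyne. The right-hand side of each is one molecule, built around a five-membered ring of three nitrogens and two carbons. Two new bonds close that ring in both members: N4-C6 forms and N9-C1 forms. No link between two atoms is gone. C6-C1 is a triple bond on the left-hand side and a ring bond on the right-hand side; N4-N7 and N7-N9 are double bonds in the azide as drawn and ring bonds on the right-hand side. The one change between the members is the side chain on C1. In the isopropoxy member, C1 carries one methylene carbon, then an ether oxygen, then an isopropyl group. In the acetoxymethyl member, C1 carries two methylene carbons in a row, then an oxygen, then an acetyl group. On both sides of each reaction that chain stands directly on C1, an atom whose bonds change, and its oxygen lies further off, past the methylene carbons.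

At neither level is a structure relaxed again: reactants and products stand as optimised at B3LYP-D3(BJ)/def2-SVP; a reaction energy is, for both members, the difference between the separate, relaxed molecules of the two sides, left-hand side subtracted from right-hand side; gas phase and electronic energy are common to the four reaction energies; lower means more negative or less positive, and a lower member is named only where the two differ by more than 1.0 kcal/mol.

The reaction energies at B3LYP/def2-SVP are -68.5 kcal/mol (the isopropoxy member) and -66.0 kcal/mol (the acetoxymethyl member); the two differ by 2.5 kcal/mol, with the isopropoxy member the lower.

The isopropoxy member's reaction energy at B3LYP-D3(BJ)/def2-SVP amounts to -74.0 kcal/mol, the acetoxymethyl member's to -73.3 kcal/mol: too close to call, the difference being 0.7 kcal/mol.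

The acetoxymethyl member's reaction energy less the isopropoxy member's equals the energy of an exchange on paper, in which the acetoxymethyl member's reaction runs forwards and the isopropoxy member's backwards.

Between B3LYP/def2-SVP and B3LYP-D3(BJ)/def2-SVP the shifts in reaction energy are -5.5 kcal/mol for the isopropoxy member, -7.3 kcal/mol for the acetoxymethyl member: the difference goes from +2.5 kcal/mol to +0.7 kcal/mol, a change of 1.8 kcal/mol.

From 504 reactions of this class 697 pairs were formed and counted: the median shift of a reaction energy is 6.4 kcal/mol in size, the median change of a difference 0.5 kcal/mol; eight in ten differences change by 1.0 kcal/mol or less; 446 pairs can be ranked at B3LYP/def2-SVP, and at B3LYP-D3(BJ)/def2-SVP the ranking is unchanged in 388, reversed in 4 and lost, as too close, in 54; the pairs counted for the class include this pair.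

For one more pair from the class, take the difference at B3LYP-D3(BJ)/def2-SVP to be its value at B3LYP/def2-SVP: within 1.0 kcal/mol of that value eight times out of ten; of the 446 ranked pairs the ranking survives in 388; a difference changes by 0.5 kcal/mol in the median, a reaction energy on its own shifts by 6.4 kcal/mol: at least twice as much; agreement between the two settings is counted; the accuracy of either level is a separate matter.

Held against that rule, this pair's difference changes by 1.8 kcal/mol, outside the rule's 1.0 kcal/mol; the ranking that can be given at B3LYP/def2-SVP, with the isopropoxy member lower, is too close to call at B3LYP-D3(BJ)/def2-SVP.

How often such an estimate holds was counted on some computed cases of the class; for further cases it may hold less often.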